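The reaction as drawn is `c1(/[C:2]([O:1][CH2:6][CH:7]=[CH2:3])=[CH:9]\[C@H]2C(=O)OC(c3ccccc3)=N2)ccc(cc1)Cl>>C1(OC(=O)[C@@H](N=1)[C@@H:9]([CH2:3][CH:7]=[CH2:6])[C:2](c1ccc(cc1)Cl)=[O:1])c1ccccc1`. In the reactant, C2 carries a chlorophenyl group and O1 and is double bonded to C9, and C9 carries one hydrogen and a carbon of a ring. That ring is five-membered, with one nitrogen, one oxygen and a carbonyl group in it, and a phenyl group sits on the carbon between the nitrogen and the oxygen. O1 also bears an allyl group: C6 is the methylene bound to O1, C7 is the next carbon, and C3 is the terminal methylene, double bonded to C7. The drawing shows a Claisen shift of an allyl enol ether. Between the drawn structures, C3-C9 forms and C6-O1 breaks. C2-C9 turns into a single bond, O1-C2 rises to a double bond, C3-C7 becomes a single bond and C7-C6 rises to a double bond. In the product, C2 is a ketone carbon, and C9 carries the new allyl group, attached through C3, beside the ring. How long are C3-C9 and C6-O1 in the transition structure, and what bond orders do the changing bonds have there? The optimised reactant has C6-O1 of length 1.43 Å in the path's first minimum. The saddle point shows lengths of 2.24 Å for C3-C9 and 1.90 Å for C6-O1 in the transition structure. The optimised product has C3-C9 of length 1.54 Å at the end of the path. GFN2-xTB gave the bond orders, of Wiberg's kind. For the two bonds drawn as made and broken, the transition state has a bond order of 0.32 for C3-C9 at the saddle point and a bond order of 0.45 for C6-O1. In the enol ether part, the same structure has a bond order of 1.44 for C2-C9 and a bond order of 1.38 for O1-C2. In the allyl part, it has a bond order of 1.37 for C7-C6 and a bond order of 1.55 for C3-C7. What is the barrier, and where does the step finish in energy? Barriers start from the path's first minimum, as gas-phase electronic energy, if nothing else is said. Both geometries and energies are those of OrbMol v2 (a neural network potential). This step has a barrier that comes to 29.5 kcal/mol. For the overall change, the calculation shows a reaction energy that comes to -20.2 kcal/mol between the path's two minima. A single starting conformer underlies the barrier. The potential mimics ωB97M-V in def2-TZVPD. The energy of the saddle point was lowered by three tenths of a kcal/mol, to match DFT on like steps.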